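Four bonds are at stake in `CC(=O)c1cc[n:2]cc1.FC(F)(F)[C:7](=[O:3])[O:9][OH:8]>>CC(=O)c1cc[n+:2]([O-:8])cc1.FC(F)(F)[C:7]([OH:3])=[O:9]`: N2-O8 and H8-O3 form, while O8-H8 and O8-O9 break. The step drawn here, read from left to right, is an oxidation of a pyridine at nitrogen to its N-oxide by a peracid. N2 is the ring nitrogen of `CC(=O)c1cc[n:2]cc1`, in a six-membered ring that carries an acetyl group on the carbon opposite it. In `[O:3]=[C:7]([O:9][OH:8])C(F)(F)F`, O8 is the end oxygen of the peroxide chain and holds H8, and O9 links it to C7, which also bears O3 and the trifluoromethyl group. On the product side, `CC(=O)c1cc[n+:2]([O-:8])cc1` has a formal positive charge on N2 and a formal negative charge on O8, and the former H8 sits on O3 in `[O:9]=[C:7]([OH:3])C(F)(F)F`. Within the acid part, O9-C7 rises to a double bond and C7-O3 drops to a single bond.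

How high is the saddle point between these two sides? In which kind of energy is that height read, and from which zero is it counted? As a convention, unless the sentence names something else, read every energy as electronic energy at ωB97M-V/def2-TZVP on geometries from B3LYP-D3(BJ)/def2-SVP in the gas phase and every barrier as measured from the separated molecules. The bare electronic energy comes first, and the saddle point carries a barrier of 15.3 kcal/mol in electronic energy above the separated molecules at ωB97M-V/def2-TZVP//B3LYP-D3(BJ)/def2-SVP in the gas phase. Zero-point energy is the next term on the way, with a barrier of 15.2 kcal/mol in electronic energy with zero-point energy above the separated molecules at ωB97M-V/def2-TZVP//B3LYP-D3(BJ)/def2-SVP in the gas phase. Enthalpy comes next, with a barrier of 15.4 kcal/mol in enthalpy above the separated molecules at ωB97M-V/def2-TZVP//B3LYP-D3(BJ)/def2-SVP in the gas phase. The free energy of activation is the difference in Gibbs free energy between the transition state and its starting state, the quantity that governs the rate of a step in transition state theory. The step has a barrier of 25.1 kcal/mol in free energy (harmonic, 1 atm) above the separated molecules at ωB97M-V/def2-TZVP//B3LYP-D3(BJ)/def2-SVP in the gas phase. The treatment of the low modes is a further choice, and it gives a barrier of 27.7 kcal/mol in free energy (low modes after Grimme, 1 atm) above the separated molecules at ωB97M-V/def2-TZVP//B3LYP-D3(BJ)/def2-SVP in the gas phase. The standard state is the last choice of this kind, and it goes with a barrier of 23.2 kcal/mol in free energy (harmonic, 1 M) above the separated molecules at ωB97M-V/def2-TZVP//B3LYP-D3(BJ)/def2-SVP in the gas phase and with a barrier of 25.8 kcal/mol in free energy (low modes after Grimme, 1 M) above the separated molecules at ωB97M-V/def2-TZVP//B3LYP-D3(BJ)/def2-SVP in the gas phase.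

From where is the climb counted? Every figure so far starts from the separated molecules. The two partners also form a complex, which is the minimum at the reactant end of the path. With that zero, the saddle point carries a barrier of 27.1 kcal/mol in electronic energy above the complex of the two partners at ωB97M-V/def2-TZVP//B3LYP-D3(BJ)/def2-SVP in the gas phase. Beside it stand a barrier of 25.4 kcal/mol in free energy (harmonic, 1 atm) above the complex of the two partners at ωB97M-V/def2-TZVP//B3LYP-D3(BJ)/def2-SVP in the gas phase and a barrier of 25.7 kcal/mol in free energy (low modes after Grimme, 1 atm) above the complex of the two partners at ωB97M-V/def2-TZVP//B3LYP-D3(BJ)/def2-SVP in the gas phase. The distance between the two zeros is a quantity of its own. Counted from the complex of the two partners the barrier in electronic energy at B3LYP-D3(BJ)/def2-SVP in the gas phase is 16.6 kcal/mol higher than counted from the separated molecules. The depth of the complex is no sharp number here: in a double-zeta basis close partners borrow each other's basis functions, and that lowers both the complex and the transition state by a few kcal/mol against the separated molecules.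

The path closes with a reaction energy that comes to -35.4 kcal/mol in electronic energy between the minima at the two ends of the path at B3LYP-D3(BJ)/def2-SVP in the gas phase. The step comes out with a reaction energy that comes to -31.0 kcal/mol in electronic energy between the minima at the two ends of the path at ωB97M-V/def2-TZVP//B3LYP-D3(BJ)/def2-SVP in the gas phase.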